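`C/[N:5]=[C:8](N)\[C:7](O)=[CH:1]/C`

Both members share one skeleton, an open chain in which the imine nitrogen N5 is double-bonded to C8, C8 is joined to C7, and C7 is double-bonded to the terminal carbon C1. C8 bears an amino group, C7 a hydroxyl group and C1 a methyl group. The reaction of the methyl member is `C/[N:5]=[C:8](N)\[C:7](O)=[CH:1]/C>>C[N:5]1[C:8](N)=[C:7](O)[CH:1]1C`, that of the hydrogen member `[H]/[N:5]=[C:8](N)\[C:7](O)=[CH:1]/C>>C[CH:1]1[NH:5][C:8](N)=[C:7]1O`. C1-N5 forms, and the four reacting atoms end up in one ring. C7-C1 drops to a single bond, the bond between C7 and C8 rises to a double bond, and C8-N5 drops to a single bond. The one change sits on N5 itself, an atom that gains a bond: a methyl group in `C/C=C(O)\C(N)=N/C`, a hydrogen in `[H]/N=C(N)\C(O)=C/C`.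

The forecaster reasoned that a methyl group on the attacking nitrogen would push electron density toward the forming bond and should make N5 a better nucleophilic terminus. It reasoned that the methyl group would also be harder to accommodate than a hydrogen as the ring closes. The forecaster judged that the electronic help would slightly outweigh this cost, so that the methyl member should have the marginally lower barrier.

For the energies, the level is ωB97M-V/def2-TZVP//B3LYP-D3(BJ)/def2-SVP in the gas phase and the energies are given in electronic energy, unless something else is named; a barrier is counted from the minimum at the reactant end of the path. On the order of the two barriers, the blind forecast that the methyl member would have the lower barrier does not hold: the barrier in electronic energy above the minimum at the reactant end of the path at ωB97M-V/def2-TZVP//B3LYP-D3(BJ)/def2-SVP in the gas phase for the hydrogen member, 63.1 kcal/mol, is lower than that for the methyl member, 64.9 kcal/mol. From one member to the other, the calculation gives that the barrier in electronic energy above the minimum at the reactant end of the path at ωB97M-V/def2-TZVP//B3LYP-D3(BJ)/def2-SVP in the gas phase of the methyl member lies 1.8 kcal/mol above that of the hydrogen member. On the size of the gap, the blind forecast of 1.5 kcal/mol for the gap by which the methyl member would lie below the other, both barriers taken in electronic energy above the minimum at the reactant end of the path at ωB97M-V/def2-TZVP//B3LYP-D3(BJ)/def2-SVP in the gas phase, came out 3.3 kcal/mol too large.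

The new bond to the substituted nitrogen is the natural place to look next. For what comes now, charges are IAO charges and bond orders are Wiberg bond orders in the IAO basis, at B3LYP-D3(BJ)/def2-SVP. According to the calculation, C1-N5 stands at 55% of its change in bond order at the transition state of the methyl member, and the transition state of the methyl member is central. In the other reaction, C1-N5 stands at 60% of its change in bond order at the transition state of the hydrogen member, and the transition state of the hydrogen member is late. The charges on the two ends of the new bond are the next question. At the nitrogen end the calculation gives that the charge on N5 at the transition state of the hydrogen member, -0.49 e, is more negative than that at the transition state of the methyl member, -0.34 e. At the carbon end, the charge on C1 at the transition state of the hydrogen member, -0.07 e, and that at the transition state of the methyl member, -0.08 e, are about the same. Where each step ends remains to be asked, and the calculation gives that the reaction energy in electronic energy between the minima at the two ends of the path at ωB97M-V/def2-TZVP//B3LYP-D3(BJ)/def2-SVP in the gas phase for the hydrogen member, 26.1 kcal/mol, is higher than that for the methyl member, 22.6 kcal/mol.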